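`COC(OC)[C@H:8]1[O:1][C:2](=O)[C:9]1(C)C>>COC(OC)[CH:8]=[C:9](C)C.O=[C:2]=[O:1]`

`C[C:9]1(C)[C:2](=O)[O:1][C@@H:8]1c1ccncc1>>C[C:9](C)=[CH:8]c1ccncc1.O=[C:2]=[O:1]`

As drawn, from left to right, either reaction is a loss of carbon dioxide from a beta-lactone ([2+2] cycloreversion to an alkene).

The single change between the two structures is the group on C8: the dimethoxymethyl member carries there a carbon bearing two methoxy groups and one hydrogen, and the 4-pyridyl member a pyridine ring, joined through the ring carbon para to its nitrogen. Each reactant contains a four-membered ring of C8, O1, C2 and C9. C2 is the carbonyl carbon of this ring, bonded to O1 and C9 and bearing the exocyclic oxygen. C9 carries two methyl groups, and C8 carries one hydrogen beside the varied group. In both reactions C9-C2 breaks and C8-O1 breaks. C9-C8 rises to a double bond, and O1-C2 rises to a double bond. The varied group stands directly on C8, an atom that loses its bond to O1, and no bond within that group changes as drawn. The products are carbon dioxide, which holds C2, O1 and the former carbonyl oxygen, and an alkene: `COC([CH:8]=[C:9](C)C)OC` from the dimethoxymethyl member and `C[C:9](C)=[CH:8]c1ccncc1` from the 4-pyridyl member. In each alkene C9 keeps its two methyl groups, and C8 keeps its hydrogen and the varied group.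

Electronic energy and the level B3LYP-D3(BJ)/def2-SVP hold for every barrier here; which barrier is the lower is said only for gaps over 1.0 kcal/mol; the energies in both media rest on the geometries optimised in the gas phase; for either member a barrier is the height above the reactant at its lowest located minimum.

The barriers in the gas phase are 40.3 kcal/mol for the dimethoxymethyl member and 39.3 kcal/mol for the 4-pyridyl member; the gap, 1.0 kcal/mol, is too close to call.

In a conductor-like polarizable continuum model of toluene one finds a barrier of 39.3 kcal/mol for the dimethoxymethyl member and of 37.8 kcal/mol for the 4-pyridyl member; the gap is 1.5 kcal/mol, and the lower barrier is the 4-pyridyl member's.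

Between the gas phase and the conductor-like model of toluene the two barriers move by -1.0 kcal/mol (the dimethoxymethyl member) and -1.5 kcal/mol (the 4-pyridyl member); the gap, the 4-pyridyl member's barrier less the dimethoxymethyl member's, goes from -1.0 kcal/mol to -1.5 kcal/mol: a move of 0.5 kcal/mol.

Among 196 counted pairs that 106 reactions of the class form, 2.2 kcal/mol is the median size of a barrier's move and 0.8 kcal/mol that of a gap's; eight of ten gaps move by 1.6 kcal/mol or less; 151 of the pairs have a gap that is called in the gas phase: in the conductor-like model of toluene the order is kept in 145 of these, turned round in none and too close to call in 6; this pair is among those counted.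

If a further pair of this class is in question, what the gap is in the gas phase serves as the estimate in the conductor-like model of toluene, and 1.6 kcal/mol is what eight of ten keep within; a barrier by itself moves by 2.2 kcal/mol in the median, at least twice as far as a gap (0.8 kcal/mol); how true the continuum model is lies outside these numbers.

This pair's own move of the gap, 0.5 kcal/mol, lies within the 1.6 kcal/mol of eight in ten; the order of the two is too close to call in the gas phase and called in the conductor-like model of toluene, with the 4-pyridyl member the lower.

How often such an estimate holds was counted on some computed cases of the class; for further cases it may hold less often.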